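Question: for the step `COC(=O)[C:7](=[CH2:8])[C:6](C(=O)OC)=[N+:9]=[N-:5]>>COC(=O)[C:7]1=[C:6](C(=O)OC)[N:9]=[N:5][CH2:8]1`, what barrier do two calculations on one set of geometries give, where does the step stand among its like, and what allowance carries over to a next step of its class?

Answer: C6, the diazo carbon, bears a methyl ester group and is bonded to N9, which carries the formal positive charge and is joined in turn to the terminal N5 with its formal negative charge. C7, next to C6, bears the second methyl ester group and is joined by a double bond to C8, a methylene end with two hydrogens. The step drawn here, read from left to right, is a 1,5-electrocyclisation of a vinyldiazo compound to a 3H-pyrazole. The reacting chain runs C8, C7, C6, N9, N5, and its two ends are C8 and N5. The new bond C8-N5 forms between them and closes a five-membered ring, `COC(=O)[C:7]1=[C:6](C(=O)OC)[N:9]=[N:5][CH2:8]1`. C8-C7 drops to a single bond, and C7-C6 rises to a double bond. N5 now bears C8, C6 holds N9 by a single bond, and both nitrogens are free of formal charge. Both barriers are electronic energies in the gas phase, counted from the reactant at its lowest located minimum, on geometries from B3LYP-D3(BJ)/def2-SVP. The barrier of this step: 31.8 kcal/mol at B3LYP-D3(BJ)/def2-SVP; 30.2 kcal/mol at B3LYP-D3(BJ)/def2-TZVP; the move, -1.6 kcal/mol. The median move among 99 steps of its class computed alike is +0.1 kcal/mol; between -0.5 kcal/mol and +0.4 kcal/mol fall eight of ten moves: this step lies under the lower end of that span. The class's median move is small, +0.1 kcal/mol, so it is the allowance that counts; take the barrier at B3LYP-D3(BJ)/def2-SVP of a next step computed alike and add the median of its class; the barrier at B3LYP-D3(BJ)/def2-TZVP should lie within 0.6 kcal/mol of that: in eight of ten cases or more a counted step stayed within the allowance. With no median added, this step's two barriers, 31.8 kcal/mol and 30.2 kcal/mol, are 1.6 kcal/mol apart; the class's median added gives a sum of 31.9 kcal/mol, 1.7 kcal/mol away: outside the allowance; here the barrier at B3LYP-D3(BJ)/def2-SVP taken as it is lies nearer than the sum. This step is itself among the 99 steps counted.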